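`CN(C)C(=O)[C@@H:9]([CH3:6])[S@@:4](C)=[O:2]>>CN(C)C(=O)[CH:9]=[CH2:6].C[S:4][OH:2]`

`CCC[C@H:9]([CH3:6])[S@:4](C)=[O:2]>>CCC[CH:9]=[CH2:6].C[S:4][OH:2]`

Taken from left to right as drawn, each of the two reactions is a sulfoxide syn elimination.

One group separates the two reactions: on C9, the 1-(dimethylcarbamoyl)ethyl member carries a dimethylamide group, bound through its carbonyl carbon, where the 2-pentyl member carries a propyl chain. That group sits directly on C9, an atom whose bonds change, on the left-hand side and on the right-hand side alike. On the left of each reaction stands one molecule, a sulfoxide: S4 bears a methyl group, the oxygen O2 and the carbon C9, and C9 in turn bears a methyl group, C6, with H6 among its hydrogens. On the right stand two molecules. One is an alkene with C6 as its methylene end and C9 as the carbon holding the changed group. The other is a small molecule in which S4 carries a methyl group and O2, and O2 carries the former H6. In both members the right-hand side has the new H6-O2 bond, which the left-hand side lacks. H6-C6 and C9-S4 are gone. C6-C9, a single bond on the left, rises to a double bond on the right, and S4-O2 drops from a double bond to a single bond.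

A difference of 1.0 kcal/mol or less is too close to call; above that, the lower reaction energy is the more negative or less positive one; both reaction energies are defined alike: the difference between the separate, relaxed molecules of the two sides, with the left-hand side subtracted; the same structures, optimised at B3LYP-D3(BJ)/def2-SVP, are used for both kinds of energy, and the harmonic frequencies come from that level; the reaction energies compared come from the single level B3LYP-D3(BJ)/def2-SVP, for the gas phase; free energy is meant at 298.15 K, with each molecule as an ideal gas at 1 atm; both reactions split one molecule into two; the entropy gained with the new free motion enters only the free energy, with a minus sign.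

Taken in electronic energy, the reaction energy is 17.1 kcal/mol in the 1-(dimethylcarbamoyl)ethyl member's case and 13.7 kcal/mol in the 2-pentyl member's: the 2-pentyl member is lower in reaction energy by 3.4 kcal/mol.

The 1-(dimethylcarbamoyl)ethyl member has a reaction energy of 0.6 kcal/mol in free energy, the 2-pentyl member one of -1.1 kcal/mol; the 2-pentyl member's reaction energy is the lower of the two, by 1.7 kcal/mol.

The difference, the 2-pentyl member's reaction energy less the 1-(dimethylcarbamoyl)ethyl member's, is itself a reaction energy: that of a formal exchange, the 2-pentyl member's reaction run forwards and the 1-(dimethylcarbamoyl)ethyl member's run backwards.

The shifts from electronic energy to free energy are -16.5 kcal/mol (the 1-(dimethylcarbamoyl)ethyl member) and -14.8 kcal/mol (the 2-pentyl member); with its sign, the difference is -3.4 kcal/mol before and -1.7 kcal/mol after the change, 1.7 kcal/mol apart.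

For 80 counted pairs from 76 reactions of the class, one reaction energy shifts by 15.6 kcal/mol and a pair's difference by 0.8 kcal/mol (median sizes); in eight pairs out of ten the difference changes by 1.4 kcal/mol at most; of 46 pairs with a lower member in electronic energy, that member is still the lower in free energy in 36, the other one in none, and the call is too close in 10; this pair was itself counted for the class.

On a further pair from this class, the difference in electronic energy is kept as the estimate in free energy, with 1.4 kcal/mol either way covering eight cases out of ten; in 36 of the 46 ranked pairs the lower member stays the same; for a single reaction energy the median shift is 15.6 kcal/mol: at least twice a difference's 0.8 kcal/mol; whether the harmonic treatment is right in itself, these counts do not say.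

Held against that rule, this pair's difference changes by 1.7 kcal/mol, outside the rule's 1.4 kcal/mol; and the 2-pentyl member keeps the lower reaction energy from electronic energy to free energy.

How often such an estimate holds was counted on some computed cases of the class; for further cases it may hold less often.

B3LYP-D3(BJ)/def2-SVP puts the electronic reaction energies too low: on the same geometries ωB97M-V/def2-TZVP gives +22.0 kcal/mol for the 1-(dimethylcarbamoyl)ethyl member and +19.8 kcal/mol for the 2-pentyl member. In free energy, by the same corrections as above, they become +5.5 kcal/mol for the 1-(dimethylcarbamoyl)ethyl member and +5.0 kcal/mol for the 2-pentyl member, so there the two reaction energies are too close to rank. In free energy the step for the 2-pentyl member is therefore uphill, not downhill.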